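`CC/[C:6](=[CH:4]/[CH:2]=[CH2:9])[CH:3]=[CH2:5]`

One bond has to be made: C9-C5 forms, joining the two methylene ends of the triene `CC/[C:6](=[CH:4]/[CH:2]=[CH2:9])[CH:3]=[CH2:5]`. No bond is broken outright. The other changes are shifts of bond order along the chain that links the two ends.

The drawn structures show these shifts plainly. C9-C2 drops to a single bond, and so do C4-C6 and C3-C5. C2-C4 rises to a double bond, and C6-C3 does likewise. The ethyl group on C6 takes no part and is still on C6 in the product `CC[C:6]1=[CH:3][CH2:5][CH2:9][CH:2]=[CH:4]1`. The product holds a ring of six carbon atoms with two double bonds in it, and its two new methylene groups sit side by side.

What is open? How high does the energy stand along the way from the open chain to the ring? Where on the way does the transition state lie? And how far apart are C9 and C5 at the points that can be looked at?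

Two conventions are needed for what comes next. For the energies, the level is B3LYP-D3(BJ)/def2-SVP in the gas phase and the energies are given in electronic energy, unless something else is named; a barrier is counted from the minimum at the reactant end of the path. For the bonds, by bond order is meant the Wiberg bond order in the IAO basis.

The place to begin is the reactant end of the stretch, and the thing to look at there is the gap between the two methylene carbons. In the calculation, at 3% of the stretch of the path in which the bonds change the electronic energy at B3LYP-D3(BJ)/def2-SVP in the gas phase is 6.8 kcal/mol above the minimum at the reactant end of the path, with C9-C5 at 2.82 Å (bond order 0.06).

Does the path from here pass through any resting place on its way to the ring? On this the computed profile is plain: the path runs in one stage.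

Where, then, is its top? Following the path onward, the transition state lies at 50% of the stretch of the path in which the bonds change. The same question can be put in terms of the bonds themselves, and judged by how far the bond changes have come, the transition state is central.

The new bond has its own mark along the way. How far along the stretch does it stand midway between absent and made? As the computed bond orders have it, C9-C5 reaches half of its change at 55% of the stretch of the path in which the bonds change.

Beyond the top, the thing to look at is again the distance between the two former chain ends, and what the energy is while the ring is closing. On the product side, at 74% of the stretch of the path in which the bonds change the electronic energy at B3LYP-D3(BJ)/def2-SVP in the gas phase is 9.8 kcal/mol above the minimum at the reactant end of the path, with C9-C5 at 1.98 Å (bond order 0.80).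

What remains is the height of the top itself, the quantity that tells how hard the ring closure is. The optimised saddle point stands for a barrier in electronic energy above the minimum at the reactant end of the path at B3LYP-D3(BJ)/def2-SVP in the gas phase that comes to 19.6 kcal/mol. A single-point energy on the same geometries yields a barrier in electronic energy above the minimum at the reactant end of the path at ωB97M-V/def2-TZVP//B3LYP-D3(BJ)/def2-SVP in the gas phase that comes to 23.8 kcal/mol.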